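`CC(C)(C)[C@@H:8]1[CH2:6][C:2](=O)[O:3]1`

A tert-butyl group sits on C8 of the reactant `CC(C)(C)[C@@H:8]1[CH2:6][C:2](=O)[O:3]1`, and C8 also carries one hydrogen, the ring oxygen O3 and the methylene carbon C6. C6 carries two hydrogens and stands between C8 and C2. C2 bears the carbonyl oxygen and joins C6 to O3. The lactone ring has four members. Two bonds of this ring must break, C6-C8 and O3-C2, and they lie across from one another. C8-O3 rises to a double bond, and C6-C2 rises to a double bond. The products are the aldehyde `CC(C)(C)C=O` and the ketene `C=C=O`.

From these structures one would expect a cycloreversion of the ring, with no intermediate on the way and a single transition state between reactant and products. The forecaster reasoned from the reverse reaction, in which the aldehyde oxygen would be the nucleophilic partner and the central ketene carbon the electrophilic one. In that direction O3-C2 should be the bond that forms first. The forward fragmentation should therefore stretch and break C6-C8 ahead of O3-C2. The forecaster judged that this unevenness would stop short of a distinct second stage after the transition state. The forecaster argued that a ketene and an aldehyde should be much less stable than the closed ester. It reasoned that the loss of a carbon-carbon bond would be only partly repaid. It thought that fragmentations of small lactones would need strong thermal forcing. It concluded that an uphill step should have a late transition state, with the ring largely opened and both fragments nearly formed.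

The path of the calculation runs from the closed ring to the two separate molecules. What follows is electronic energy at B3LYP-D3(BJ)/def2-SVP in the gas phase wherever nothing else is named, with each barrier counted from the minimum at the reactant end of the path. Bond orders are Wiberg bond orders in the IAO basis and charges are IAO charges. What there is to watch along the path is the length and bond order of each ring bond that breaks. On the climb, at 25% of the stretch of the path in which the bonds change the electronic energy at B3LYP-D3(BJ)/def2-SVP in the gas phase is 35.4 kcal/mol above the minimum at the reactant end of the path, with C6-C8 at 1.94 Å (bond order 0.81), O3-C2 at 1.44 Å (0.89).

The highest point of the path comes next. The transition state comes at 58% of the stretch of the path in which the bonds change. The calculation assigns this saddle point a barrier of 52.4 kcal/mol in electronic energy above the minimum at the reactant end of the path at B3LYP-D3(BJ)/def2-SVP in the gas phase, set beside a barrier of 56.5 kcal/mol in electronic energy above the minimum at the reactant end of the path at ωB97M-V/def2-TZVP//B3LYP-D3(BJ)/def2-SVP in the gas phase. Turning to the height of the climb, the blind forecast of 54.0 kcal/mol for the barrier in electronic energy above the minimum at the reactant end of the path at B3LYP-D3(BJ)/def2-SVP in the gas phase came out 1.6 kcal/mol too high, which counts as a hit. The blind forecast that the transition state would be late does not hold: judged by how far the bond changes have come, the transition state is central.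

How each ring bond passes its midpoint is the next thing to read. C6-C8 is half changed at 49% of the stretch of the path in which the bonds change, and O3-C2 is half changed at 56% of that stretch. For the sequence of these two changes, the blind forecast that C6-C8 would change before O3-C2 along the path has the numbers leaning in its favour: they put C6-C8 ahead, though not by enough on every measure for a firm call. Toward the product end of the stretch, attention stays on the same pair of ring bonds, and at 97% of the stretch of the path in which the bonds change the electronic energy at B3LYP-D3(BJ)/def2-SVP in the gas phase is 39.6 kcal/mol above the minimum at the reactant end of the path, with C6-C8 at 2.65 Å (bond order 0.04), O3-C2 at 2.19 Å (0.10). The blind forecast that the path would run in one stage holds: the path runs in one stage.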